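`COC(=O)C[N:7]=[N+:5]=[N-:4].c1cc([C:6]#[CH:1])co1`

What does replacing the 3-furyl group on C6 of the alkyne by a (methoxycarbonyl)methyl group do to the barrier of this azide cycloaddition?

In both members the azide `COC(=O)C[N:7]=[N+:5]=[N-:4]` bears a methylene with an ester group on N7, and the terminal alkyne carries its hydrogen on C1. The 3-furyl member is drawn as `COC(=O)C[N:7]=[N+:5]=[N-:4].c1cc([C:6]#[CH:1])co1>>COC(=O)C[n:7]1[n:5][n:4][cH:1][c:6]1-c1ccoc1`, with the alkyne `[CH:1]#[C:6]c1ccoc1`, whose furan ring is attached directly to C6. The other member uses `[CH:1]#[C:6]CC(=O)OC`, where a methylene stands between C6 and an ester group. Two bonds form, N7-C6 and N4-C1, and a five-membered ring closes. The group that varies sits on an atom that forms a new bond.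

The forecaster reasoned that the saturated carbon would insulate the ester group from the triple bond. It reasoned that this group should act on the barrier like an ordinary alkyl substituent. The forecaster expected the 3-furyl ring to conjugate with the triple bond. It reasoned that the ring would delocalize the charge and radical character developing at C6 during bending of the triple bond. The forecaster judged that this stabilization of the distorted alkyne should decide the balance. The forecaster concluded that the 3-furyl member would have the lower barrier by a stated gap.

The level is ωB97M-V/def2-TZVP//B3LYP-D3(BJ)/def2-SVP in the gas phase, the energies are given in electronic energy and a barrier is counted from the separated molecules, unless something else is named. On the direction of the effect, the blind forecast that the 3-furyl member would have the lower barrier does not hold: the barrier in electronic energy above the separated molecules at ωB97M-V/def2-TZVP//B3LYP-D3(BJ)/def2-SVP in the gas phase for the (methoxycarbonyl)methyl member, 15.6 kcal/mol, is lower than that for the 3-furyl member, 18.9 kcal/mol. The blind forecast of 1.5 kcal/mol for the gap by which the 3-furyl member would lie below the other, both barriers taken in electronic energy above the separated molecules at ωB97M-V/def2-TZVP//B3LYP-D3(BJ)/def2-SVP in the gas phase, came out 4.8 kcal/mol too large. Set side by side, the barrier in electronic energy above the separated molecules at ωB97M-V/def2-TZVP//B3LYP-D3(BJ)/def2-SVP in the gas phase of the 3-furyl member lies 3.3 kcal/mol above that of the (methoxycarbonyl)methyl member.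

The bond to look at now is N7-C6, and its partner is N4-C1. Bond orders are Wiberg bond orders in the IAO basis and charges are IAO charges, at B3LYP-D3(BJ)/def2-SVP. N4-C1 and N7-C6 are about equally far along at the transition state of the 3-furyl member, and at the transition state of the (methoxycarbonyl)methyl member, N4-C1 and N7-C6 are about equally far along. The transition state is early in both members. For the reacting atoms themselves, the two members are about the same in the share of its change in bond order that N7-C6 has made, the share of its change in bond order that N4-C1 has made, the charge on N7, the charge on N4, the charge on C6 and the charge on C1, all at the transition state.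

Where the step ends is the next question. The reaction energy in electronic energy between the separate, relaxed molecules of the two sides at ωB97M-V/def2-TZVP//B3LYP-D3(BJ)/def2-SVP in the gas phase for the (methoxycarbonyl)methyl member, -78.9 kcal/mol, is lower than that for the 3-furyl member, -74.8 kcal/mol. Finally, for the barriers, the barrier in electronic energy above the separated molecules at B3LYP-D3(BJ)/def2-SVP in the gas phase for the (methoxycarbonyl)methyl member, 7.7 kcal/mol, is lower than that for the 3-furyl member, 12.8 kcal/mol.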